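`N#Cc1ccc([N:6]=[N+:2]=[N-:4])cc1.CC(=O)[C:1]#[CH:9]`

Study notes, one step, groups first. N6 carries the benzene ring, and the cyano group stands opposite it on that ring. N2 is the middle azide nitrogen and N4 the free end. On the alkyne, C1 carries the acetyl group and C9 carries a hydrogen. The whole step as drawn: `N#Cc1ccc([N:6]=[N+:2]=[N-:4])cc1.CC(=O)[C:1]#[CH:9]>>CC(=O)[c:1]1[n:4][n:2][n:6](-c2ccc(C#N)cc2)[cH:9]1`. As drawn, from left to right, this step is a 1,3-dipolar cycloaddition of an azide to an alkyne. Two bonds form: N6-C9 and N4-C1. The product holds a five-membered ring of three nitrogens and two carbons, with the aryl group on one nitrogen and the acetyl group on a ring carbon.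

The forecaster reasoned that the acetyl group would pull electron density out of the alkyne. It reasoned that the cyano group would pull density from the azide and work slightly against that activation. This pairing should still react faster than an azide with a plain alkyne. The forecaster argued that bending the azide at N2 and distorting the alkyne would dominate the barrier. For the overall energy, the forecaster reasoned that two pi bonds would be traded for two sigma bonds. It expected the new ring to bring a further gain and the acetyl conjugation with that ring a small one.

For the energies, the level is ωB97M-V/def2-TZVP//B3LYP-D3(BJ)/def2-SVP in the gas phase, the energies are given in electronic energy and a barrier is counted from the separated molecules, unless something else is named. The saddle point has a barrier that comes to 17.5 kcal/mol in electronic energy above the separated molecules at ωB97M-V/def2-TZVP//B3LYP-D3(BJ)/def2-SVP in the gas phase. The blind forecast of 22.0 kcal/mol for the barrier in electronic energy above the separated molecules at ωB97M-V/def2-TZVP//B3LYP-D3(BJ)/def2-SVP in the gas phase proved 4.5 kcal/mol too high.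

Now through the kinds of energy. Zero-point energy is the vibrational energy that a molecule keeps even at absolute zero. With that term in, the saddle point shows a barrier that comes to 18.1 kcal/mol in electronic energy with zero-point energy above the separated molecules at ωB97M-V/def2-TZVP//B3LYP-D3(BJ)/def2-SVP in the gas phase. Enthalpy comes next, with a barrier that comes to 17.9 kcal/mol in enthalpy above the separated molecules at ωB97M-V/def2-TZVP//B3LYP-D3(BJ)/def2-SVP in the gas phase. Free energy follows, and the harmonic treatment yields a barrier that comes to 29.6 kcal/mol in free energy (harmonic, 1 atm) above the separated molecules at ωB97M-V/def2-TZVP//B3LYP-D3(BJ)/def2-SVP in the gas phase. Going from electronic energy to free energy (harmonic, 1 atm) at B3LYP-D3(BJ)/def2-SVP in the gas phase raises the barrier, counted from the separated molecules, by 12.1 kcal/mol. Treating the low modes after Grimme brings a barrier that comes to 31.2 kcal/mol in free energy (low modes after Grimme, 1 atm) above the separated molecules at ωB97M-V/def2-TZVP//B3LYP-D3(BJ)/def2-SVP in the gas phase. The standard state is the last thing to vary, and the harmonic treatment now shows a barrier that comes to 27.7 kcal/mol in free energy (harmonic, 1 M) above the separated molecules at ωB97M-V/def2-TZVP//B3LYP-D3(BJ)/def2-SVP in the gas phase. The number I keep for the low-mode treatment is a barrier that comes to 29.3 kcal/mol in free energy (low modes after Grimme, 1 M) above the separated molecules at ωB97M-V/def2-TZVP//B3LYP-D3(BJ)/def2-SVP in the gas phase.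

Now where the step leads. The path ends with a reaction energy that comes to -70.0 kcal/mol in electronic energy between the minima at the two ends of the path at ωB97M-V/def2-TZVP//B3LYP-D3(BJ)/def2-SVP in the gas phase. The calculation also has a reaction energy that comes to -67.9 kcal/mol in electronic energy between the minima at the two ends of the path at B3LYP-D3(BJ)/def2-SVP in the gas phase. A second count gives a reaction energy that comes to -76.5 kcal/mol in electronic energy between the separate, relaxed molecules of the two sides at ωB97M-V/def2-TZVP//B3LYP-D3(BJ)/def2-SVP in the gas phase. The blind forecast of -58.0 kcal/mol for the reaction energy in electronic energy between the separate, relaxed molecules of the two sides at ωB97M-V/def2-TZVP//B3LYP-D3(BJ)/def2-SVP in the gas phase proved 18.5 kcal/mol too high.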